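Start with what hangs on the ring that does the chemistry. A methoxy group stands para on a benzene ring. That benzene ring is joined to a furan at a carbon next to the furan oxygen, and the furan carbon on the other side of that oxygen bears the reacting ring. This is a five-membered ring of two carbons, a nitrogen, a sulfur and an oxygen, and one of its carbons carries a carbonyl oxygen. The step as drawn is `COc1ccc(-c2ccc(-[c:7]3[n:1][s:5][c:6](=O)[o:4]3)o2)cc1>>COc1ccc(-c2ccc([C:7]#[N+:1][S-:5])o2)cc1.O=[C:6]=[O:4]`.

Now walk round the ring with the labels. C7 is the ring carbon bonded to the furan, and its ring neighbours are N1 and O4. N1 is bonded to S5, S5 is bonded to C6, and C6, the carbonyl carbon, closes the ring through O4. One molecule goes in and two come out. Comparing the two sides of the arrow, the ring has to be opened at two places. C7-O4 breaks, and S5-C6 breaks. That cuts the ring into two fragments: C7, N1 and S5 stay on the furan, while C6 and O4 leave as carbon dioxide. C6-O4 rises to a double bond, the partner of the carbonyl group already on C6. C7-N1 rises to a triple bond, and the nitrogen-sulfur bond stays in place. The organic product as drawn is a nitrile sulfide, with a formal plus on N1 and a formal minus on S5. The reactant as drawn carries no formal charges. The methoxyphenyl group and the furan come through the step unchanged.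

How high is the barrier to this fragmentation?

Each number in a solvent rests on single points at the gas-phase geometries, in electronic energy at B3LYP-D3(BJ)/def2-SVP, and is set against the gas phase; the barrier is counted from the minimum at the reactant end of the path; up to 0.5 kcal/mol counts as about the same. For this loss of carbon dioxide, the calculation finds a barrier of 34.4 kcal/mol in the gas phase. The furan stays on C7 in both the reactant and the nitrile sulfide. In acetonitrile the conductor-like model lowers the barrier by 1.5 kcal/mol and SMD lowers it by 1.8 kcal/mol. In toluene the conductor-like model lowers the barrier by 0.8 kcal/mol and SMD lowers it by 1.2 kcal/mol. Acetonitrile leaves the barrier 0.7 kcal/mol below where toluene leaves it, both in the conductor-like model. C6 keeps its carbonyl oxygen from reactant to product. By charge is meant the IAO charge. The labelled atoms are the ring atoms C7, N1, S5, C6 and O4 of the reactant as drawn, and the bonds that change at them are C7-O4 and S5-C6, which break, and C7-N1 and C6-O4, which gain bond order. At the transition state the labelled atoms bear 0.20 e less charge, signs aside, than at the reactant end of the path. In every 100 steps computed alike whose labelled atoms bear over 0.10 e less charge, signs aside, at the transition state, acetonitrile in the conductor-like model lowers the barrier in 31, raises it in 34 and leaves it about the same in 35: this step belongs to the 31 with the lower barrier; in SMD acetonitrile lowers this step's barrier. This step's gas-phase barrier is better taken from ωB97M-V/def2-TZVP, which on the same geometries gives 41.8 kcal/mol.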